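What sits on the atoms that react in `C[C@H:9]1[C:2](=[O:6])[CH2:7][CH:8]=[C:1]1C1CC1>>C/[CH:9]=[C:1](\C1CC1)[CH:8]=[CH2:7].[C-:2]#[O+:6]`? The left side, `C[C@H:9]1[C:2](=[O:6])[CH2:7][CH:8]=[C:1]1C1CC1`, is a ring of five atoms: C9, C2, C7, C8 and C1. C2 is the carbonyl carbon, double-bonded to O6 and carrying no other group. C9, on one side of C2, carries a methyl group and one hydrogen, and it is drawn as a stereocentre. C7, on the other side of C2, is a methylene group. C8 carries one hydrogen and is double-bonded to C1. C1 carries a cyclopropyl group and is also bonded to C9, which closes the ring. The methyl and cyclopropyl groups therefore stand on neighbouring atoms, C9 and C1, while the carbonyl group stands between C9 and C7.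

As drawn, from left to right, this step is a cheletropic loss of carbon monoxide from a cyclic ketone to a diene.

Which bonds are cut? Two bonds break: C9-C2 and C7-C2. Both belong to C2, so C2 leaves the ring with O6 and ends up as the carbon of `[C-:2]#[O+:6]`. No new bond forms between atoms that were apart as drawn.

What becomes of the four ring carbons that remain? They make up the open chain of `C/[CH:9]=[C:1](\C1CC1)[CH:8]=[CH2:7]`, running C9, C1, C8, C7. C9-C1 rises to a double bond. C8-C7 rises to a double bond. C1-C8 drops to a single bond. In the departing fragment, C2-O6 rises to a triple bond.

What does the diene carry? C7 is now a methylene end, and C9, at the other end of the chain, still carries its methyl group and its hydrogen. C1, an inner atom, still carries the cyclopropyl group, which is the same on both sides of the arrow. C8, the other inner atom, carries its hydrogen. No hydrogen changes its carbon in the drawing: C7 keeps two, C8 one and C9 one. C9 is a stereocentre no longer, being now a carbon of a double bond.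

The two bonds that break thus join C2 to two different neighbours: C9 with its methyl group, and the methylene carbon C7. How far have they come at the saddle point, and where does that place this step among its like?

A bond's progress is the share made of its change in Wiberg bond order from end to end of the path; the energies, electronic, in the gas phase, at B3LYP-D3(BJ)/def2-SVP, count from the minimum at the reactant end of the path. The step has a barrier of 52.7 kcal/mol and a reaction energy of +29.4 kcal/mol. The saddle point in numbers: C9-C2 2.09 Å (bond order 0.41) and C7-C2 2.15 Å (bond order 0.39).

On the mean the two breaking bonds have come 58% of their way at the saddle point; the 333 steps of its class computed alike show a median of 58%, eight of ten between 56% and 60%: this step lies inside that span. Up to a reaction energy of +28.4 kcal/mol, their median, these steps make up the less uphill half, with saddle points at a median of 57%; the other half at 58%: within a point of each other: in this class the two halves do not part; this step is of the more uphill half. Three classes computed alike, in the order of their median reaction energies, each with that median and with the median of how far the bonds have come at its saddle points: 120 steps of the kind an epoxidation of an alkene by a peracid (the Prilezhaev reaction): -52.6 kcal/mol, 28%; 97 steps of the kind a transfer of two hydrogens from an amine borane to a carbonyl group: -15.3 kcal/mol, 38%; this step's own class, 333 steps: +28.4 kcal/mol, 58%. In this step's class the bonds have come within 2 points of the class's median in eight of ten or more of the steps: so much to allow for on a next step of the class.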